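What happens to this allyl ether on a pyridyl-bearing benzene ring when it rearranges, and what do the names chair and boat mean for it?

Start with the molecule as drawn, `c1cc(-[c:11]2[cH:9][cH:10][c:3]([O:6][CH2:5][CH:4]=[CH2:8])[cH:2][cH:13]2)ccn1`. The oxygen O6 sits on the ring carbon C3 and carries the allyl chain: C5 is the methylene carbon on the oxygen, C4 the middle carbon and C8 the methylene end of the carbon-carbon double bond. On either side of C3 stand the ring carbons C10 and C2, and each bears only a hydrogen. The pyridyl ring hangs on C11, across the benzene ring from C3, and it is bonded to none of the atoms of the chain.

Now draw the change: `c1cc(-[c:11]2[cH:9][cH:10][c:3]([O:6][CH2:5][CH:4]=[CH2:8])[cH:2][cH:13]2)ccn1>>c1cc([C:11]2=[CH:9][C@H:10]([CH2:8][CH:4]=[CH2:5])[C:3](=[O:6])[CH:2]=[CH:13]2)ccn1`. The new bond C10-C8 forms and O6-C5 breaks. C3-O6 rises to a double bond, C5-C4 rises to a double bond and C4-C8 drops to a single bond. Inside the benzene ring, C10-C3 and C10-C9 drop to single bonds, while C9-C11 and C13-C2 rise to double bonds. The allyl chain thus ends up on C10, which keeps one hydrogen, and C3 becomes a ketone carbon.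

Both paths make and break these same bonds and lead to the same product, `[CH2:5]=[CH:4][CH2:8][C@H:10]1[CH:9]=[C:11](c2ccncc2)[CH:13]=[CH:2][C:3]1=[O:6]`. The atoms C10, C3, O6, C5, C4 and C8 form the ring in which this happens. The paths differ in its shape at the saddle point: on one path the six atoms lie roughly as in the chair form of cyclohexane, on the other roughly as in the boat form.

The forecaster reasoned that with a bare allyl chain and a remote pyridyl group neither transition state would carry a bias from substituents. It argued that the ordering should come from the intrinsic preference of the six-atom array. The forecaster thought that the chair would keep the two partial bonds staggered and would avoid the eclipsing and the repulsion across the ring that the boat would force. The forecaster expected that the chair path would have the lower barrier. It reasoned that the flat benzene ring would not pucker much at its end of the chain, so the boat should be less disfavoured here than in an open chain.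

Unless something else is named, an energy here is an electronic energy at ωB97M-V/def2-TZVP on geometries from B3LYP-D3(BJ)/def2-SVP in the gas phase and a barrier is counted from the reactant at its lowest located minimum. On the order of the two paths, the blind forecast that the chair path would have the lower barrier holds: the barrier in electronic energy above the reactant at its lowest located minimum at ωB97M-V/def2-TZVP//B3LYP-D3(BJ)/def2-SVP in the gas phase on the chair path, 40.9 kcal/mol, is lower than that on the boat path, 45.5 kcal/mol. The blind forecast of 3.0 kcal/mol for the gap by which the chair path would lie below the other, both barriers taken in electronic energy above the reactant at its lowest located minimum at ωB97M-V/def2-TZVP//B3LYP-D3(BJ)/def2-SVP in the gas phase, came out 1.6 kcal/mol too small, which counts as a hit.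

Set side by side, the barrier in electronic energy above the reactant at its lowest located minimum at ωB97M-V/def2-TZVP//B3LYP-D3(BJ)/def2-SVP in the gas phase of the chair path lies 4.6 kcal/mol below that of the boat path. The chair path is favoured over the boat path, of the paths computed.

What do the two saddle points look like? A word on terms comes in here: bond orders are Wiberg bond orders in the IAO basis and charges are IAO charges, at B3LYP-D3(BJ)/def2-SVP. And where on its path does each saddle point stand? The transition state is central in both paths. Take the chair path: at the chair transition state, C10-C8 is less advanced than O6-C5. The boat path gets the same question: at the boat transition state, C10-C8 is less advanced than O6-C5.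

How do the two saddle points compare in bond progress and charge? Here the two paths are about the same in the share of its change in bond order that C10-C8 has made, the share of its change in bond order that O6-C5 has made, the charge on C10, the charge on O6, the charge on C5 and the charge on C8, all at the transition state.

Then the far end of each path, the product: the reaction energy in electronic energy between the reactant and the product, each at its lowest located minimum at ωB97M-V/def2-TZVP//B3LYP-D3(BJ)/def2-SVP in the gas phase on the boat path, 10.2 kcal/mol, and that on the chair path, 10.2 kcal/mol, are about the same.

One last comparison of the same two saddle points remains: the barrier in electronic energy above the reactant at its lowest located minimum at B3LYP-D3(BJ)/def2-SVP in the gas phase on the boat path, 38.2 kcal/mol, is higher than that on the chair path, 35.1 kcal/mol.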